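`C[C:7]#[N+:9][CH2-:4].CC[C:3]#[CH:2]>>CC[C:3]1=[CH:2][CH2:4][N:9]=[C:7]1C`

`C[C:7]#[N+:9][CH2-:4].CC(C)(C)[C:3]#[CH:2]>>CC(C)(C)[C:3]1=[CH:2][CH2:4][N:9]=[C:7]1C`

The pair shown is made of two reactions of a single class: each time, from left to right as drawn, a 1,3-dipolar cycloaddition of a nitrile ylide to an alkyne.

Both reactions start from the same nitrile ylide, `C[C:7]#[N+:9][CH2-:4]`, with a formal negative charge on the methylene carbon C4, a formal positive charge on N9, and a methyl group on C7. In the ethyl member and in the tert-butyl member alike, the second molecule on the left-hand side is a terminal alkyne whose C2 bears a hydrogen atom and whose C3 bears the varied group. The right-hand side of each reaction is a single uncharged molecule with a ring of five atoms: C3, C2, C4, N9 and C7. The right-hand side has two bonds that the left-hand side lacks, C7-C3 and C4-C2. No pair of atoms bonded on the left-hand side is parted on the right-hand side. The triple bond C3-C2 appears as a double bond in the ring, and the carbon-nitrogen triple bond of the ylide also appears as a double bond there. One group is changed: the ethyl member has an ethyl group on C3, and the tert-butyl member has a tert-butyl group on C3. On the left-hand side this group sits on an alkyne carbon, and on the right-hand side on a ring carbon. On both sides it sits directly on C3, an atom whose bonds change.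

Lower means more negative or less positive, and a lower member is named only where the two differ by more than 1.0 kcal/mol; the same structures, those optimised in the gas phase, are used in both media; one definition serves both members: right-hand side less left-hand side, taken between the separate, relaxed molecules of the two sides; the level B3LYP-D3(BJ)/def2-SVP and electronic energy are common to the four reaction energies.

In the gas phase, -93.1 kcal/mol is computed as the reaction energy of the ethyl member, -91.0 kcal/mol as that of the tert-butyl member; the ethyl member's reaction energy is the lower of the two, by 2.1 kcal/mol.

The ethyl member's reaction energy in a conductor-like polarizable continuum model of toluene amounts to -92.5 kcal/mol, the tert-butyl member's to -90.4 kcal/mol: the ethyl member is lower in reaction energy by 2.1 kcal/mol.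

The difference, the tert-butyl member's reaction energy less the ethyl member's, is what a formal exchange would cost or give: the tert-butyl member's reaction forwards together with the ethyl member's backwards.

As the medium changes, the ethyl member's reaction energy shifts by +0.6 kcal/mol, the tert-butyl member's by +0.6 kcal/mol; the difference is +2.1 kcal/mol both times: unchanged to the tenth.

From 305 reactions of this class 330 pairs were formed and counted: signs aside, the median is 0.6 kcal/mol for a reaction energy's shift and 0.2 kcal/mol for a difference's change, and 0.3 kcal/mol bounds the change in eight pairs out of ten; ranking is possible in the gas phase for 193 pairs: in the conductor-like model of toluene the ranking comes out the same in 183, opposite in none, too close to call in 10; this pair is one of the pairs counted for the class.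

Looking ahead to the next pair of this class, the difference in the gas phase serves as the estimate in the conductor-like model of toluene, to within 0.3 kcal/mol eight times out of ten; the lower member stays the lower in 183 of 193 pairs that can be ranked; for a single reaction energy the median shift is 0.6 kcal/mol: at least twice a difference's 0.2 kcal/mol; agreement between the two settings is counted; the accuracy of the continuum model is a separate matter.

The rule holds exactly here: the difference is the same to the tenth at both settings; and the ethyl member keeps the lower reaction energy from the gas phase to the conductor-like model of toluene.

How often such an estimate holds was counted on some computed cases of the class; for further cases it may hold less often.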